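What happens along the path of the reaction `CCCC[S:7]C.C=CC[CH2:6][Br:3]>>C=CC[CH2:6][S@+:7](C)CCCC.[Br-:3]`, and how high is its barrier?

S7 carries a butyl group and a methyl group. C6 carries Br3 and two hydrogens, and it is joined to a methylene carbon that in turn bears the vinyl group. Both partners are neutral as drawn. On the right, S7 bears three carbon groups and a positive formal charge, and bromide stands alone as an anion. S7-C6 forms and C6-Br3 breaks.

The step drawn here, read from left to right, is a bimolecular alkylation of a sulfide by an alkyl halide to a sulfonium salt.

From these structures, the forecaster reasoned that S7 would attack C6 from the back side, with Br3 leaving as bromide. The forecaster thought that bond forming and bond breaking would share a single transition state, and that no intermediate would lie on a path of one stage. The forecaster reasoned that a neutral pair forming ions would have to build up charge separation before the medium paid it back, and that the transition state would therefore lie late. The forecaster judged that C6-Br3 would stretch ahead of the shortening of S7-C6, so the carbon-bromine bond would change earlier along the path. The forecaster reasoned that the vinyl group would stand too far from C6 to help, and it judged the barrier from a dialkyl sulfide attacking a primary carbon.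

For the path itself, barriers are counted from the complex of the two partners; the geometries were optimised in that medium too; unless something else is named they are given in electronic energy, in a conductor-like polarizable continuum model of acetonitrile, at B3LYP-D3(BJ)/ma-def2-SVP (with p functions on hydrogen). By bond order is meant the Wiberg bond order in the IAO basis. The bonds to look at are S7-C6 and C6-Br3. At 4% of the stretch of the path in which the bonds change the electronic energy at B3LYP-D3(BJ)/ma-def2-SVP (with p functions on hydrogen) in a conductor-like polarizable continuum model of acetonitrile is 5.9 kcal/mol above the complex of the two partners, with S7-C6 at 2.97 Å (bond order 0.05), C6-Br3 at 2.12 Å (0.87).

Where does the transition state lie? The transition state comes at 46% of the stretch of the path in which the bonds change. The blind forecast that the transition state would be late does not hold: judged by how far the bond changes have come, the transition state is central.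

How high is that saddle point? The calculation finds a barrier in electronic energy above the complex of the two partners at B3LYP-D3(BJ)/ma-def2-SVP (with p functions on hydrogen) in a conductor-like polarizable continuum model of acetonitrile that comes to 14.7 kcal/mol. Beside it stands a barrier in electronic energy above the complex of the two partners at ωB97M-V/def2-TZVP//B3LYP-D3(BJ)/ma-def2-SVP (with p functions on hydrogen) in a conductor-like polarizable continuum model of acetonitrile that comes to 20.4 kcal/mol. The blind forecast of 23.0 kcal/mol for the barrier in electronic energy above the complex of the two partners at B3LYP-D3(BJ)/ma-def2-SVP (with p functions on hydrogen) in a conductor-like polarizable continuum model of acetonitrile was 8.3 kcal/mol too high.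

Now the sequence of the two bond changes. The blind forecast that C6-Br3 would change before S7-C6 along the path has the numbers leaning in its favour: the bond orders on either side of the saddle point put C6-Br3 ahead, though not by enough on every measure for a firm call. On the shape of the path, the forecast that the path would run in one stage holds: the path runs in one stage.

The two bonds at C6 come up once more on the far side of the saddle point. At 74% of the stretch of the path in which the bonds change the electronic energy at B3LYP-D3(BJ)/ma-def2-SVP (with p functions on hydrogen) in a conductor-like polarizable continuum model of acetonitrile is 9.0 kcal/mol above the complex of the two partners, with S7-C6 at 2.24 Å (bond order 0.69), C6-Br3 at 2.80 Å (0.16). The point at 74% of that stretch is not the path's end: its energy stands 20.5 kcal/mol above the minimum at the product end of the path. The step has a -11.5 kcal/mol reaction energy in electronic energy between the minima at the two ends of the path at B3LYP-D3(BJ)/ma-def2-SVP (with p functions on hydrogen) in a conductor-like polarizable continuum model of acetonitrile.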